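Which bonds have to be made and broken in `[F:1][C:4][F:6].Fc1cccc([C:8]#[C:9]C(F)(F)F)c1>>Fc1cccc([C:8]2=[C:9](C(F)(F)F)[C@@:4]2([F:1])[F:6])c1`, and what stands at the reacting atoms? C4-C8 and C4-C9 have to be made, and the drawing asks for no bond to be broken. As drawn, from left to right, this step is an addition of a singlet carbene to an alkyne (a cyclopropene forms). The carbene is `[F:1][C:4][F:6]`: C4 is its carbon, bonded to F1 and F6 and to no other atom, and it carries no formal charge as drawn. The alkyne is `Fc1cccc([C:8]#[C:9]C(F)(F)F)c1`, whose triple bond joins C8 and C9. Its two ends differ. C8 carries a benzene ring, attached through one ring carbon, and that ring has a single fluorine meta to the point of attachment. C9 carries a trifluoromethyl group. Neither alkyne carbon bears a hydrogen. The product is `Fc1cccc([C:8]2=[C:9](C(F)(F)F)[C:4]2([F:1])[F:6])c1`, and it holds the atoms of one carbene and one alkyne, with no atom lost. In it C4 is bonded to four atoms, F1, F6, C8 and C9, and the three carbons C4, C8 and C9 make up a three-membered ring. Both new bonds are drawn as carbon-carbon single bonds, each from C4 to a different alkyne carbon. C8-C9 is drawn as a double bond in this ring, where the alkyne has it triple. Nothing was optimised in a solvent model: the gas-phase geometries are kept, and the energy in such a model is computed on them as they are; a barrier is counted from the separated molecules; every barrier here is an electronic energy at B3LYP-D3(BJ)/def2-SVP. For this step a barrier of 5.7 kcal/mol in the gas phase stands beside one of 6.7 kcal/mol in a conductor-like polarizable continuum model of toluene; that makes a shift of +1.0 kcal/mol. With 101 steps of this class counted, the shifts centre on a median of +0.7 kcal/mol, with eight of ten inside +0.5 kcal/mol to +1.0 kcal/mol; this step is one of the counted; it lies at the upper edge of that span. Where a further step of this class comes in, the estimate of the barrier in the conductor-like model of toluene is the value in the gas phase plus 0.7 kcal/mol; the margin that goes with the estimate is 0.3 kcal/mol, the span's greatest distance from the median; the margin tells how well the one medium's barrier can stand in for the other's, nothing on the continuum model's accuracy. With this step's own numbers the rule reads 5.7 kcal/mol plus 0.7 kcal/mol, or 6.4 kcal/mol, while the conductor-like model of toluene gives 6.7 kcal/mol; the gap, 0.3 kcal/mol, lies inside the margin; had nothing been added, 1.0 kcal/mol would lie between the two. With the geometries unchanged, a better level, ωB97M-V/def2-TZVP, gives this step a gas-phase barrier of 13.0 kcal/mol.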